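In the reactant `C/[C:9](=N/[CH:6]=[CH2:1])[O:2]N`, C9 carries a methyl group, the oxygen O2 and a double bond to nitrogen. That nitrogen is joined in turn to C6, which is the inner carbon of a vinyl group whose terminal methylene is C1. O2 bears an amino group on its other side. The product `C[C:9]1=N[CH:6]1[CH2:1][O:2]N` contains a three-membered ring made of C9, the nitrogen and C6, with the carbon-nitrogen double bond kept inside it, and C6 now holds a side chain in which C1 is bonded to O2.

Reading one drawing against the other gives the changes. C9-C6 forms and closes the small ring. C1-O2 forms, while C9-O2 breaks, so the aminooxy group passes from C9 to the methylene end. C6-C1 drops to a single bond. All of this takes place in the same step, and at the saddle point the reacting atoms C9, C6, C1 and O2 form a ring of four atoms.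

What the drawings leave open is the cost. How high does the saddle point of such a transfer lie above the reactant, and where does the product minimum lie? A further question belongs to any quoted barrier: by how much does the number differ when other levels are applied to the same optimised structures?

The convention comes before any number: the level is B3LYP-D3(BJ)/def2-SVP in the gas phase and the energies are given in electronic energy, unless something else is named; a barrier is counted from the minimum at the reactant end of the path. For the step as optimised, the calculation finds a barrier of 84.7 kcal/mol in electronic energy above the minimum at the reactant end of the path at B3LYP-D3(BJ)/def2-SVP in the gas phase. The two ends of the path are separated by a reaction energy in electronic energy between the minima at the two ends of the path at B3LYP-D3(BJ)/def2-SVP in the gas phase that comes to 28.7 kcal/mol.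

Two further levels were applied as single points to the saddle point and to the minima on both sides. The first of them yields a barrier of 88.7 kcal/mol in electronic energy above the minimum at the reactant end of the path at M06-2X/def2-TZVP//B3LYP-D3(BJ)/def2-SVP in the gas phase. Against the geometry's own level, in electronic energy in the gas phase, the change from B3LYP-D3(BJ)/def2-SVP to M06-2X/def2-TZVP//B3LYP-D3(BJ)/def2-SVP raises the barrier, counted from the minimum at the reactant end of the path, by 4.0 kcal/mol. The same treatment also provides a reaction energy in electronic energy between the minima at the two ends of the path at M06-2X/def2-TZVP//B3LYP-D3(BJ)/def2-SVP in the gas phase that comes to 22.7 kcal/mol.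

The remaining level assigns the step a barrier of 86.4 kcal/mol in electronic energy above the minimum at the reactant end of the path at ωB97M-V/def2-TZVP//B3LYP-D3(BJ)/def2-SVP in the gas phase. Here in electronic energy in the gas phase, the change from B3LYP-D3(BJ)/def2-SVP to ωB97M-V/def2-TZVP//B3LYP-D3(BJ)/def2-SVP raises the barrier, counted from the minimum at the reactant end of the path, by 1.7 kcal/mol. For the product side this calculation has a reaction energy in electronic energy between the minima at the two ends of the path at ωB97M-V/def2-TZVP//B3LYP-D3(BJ)/def2-SVP in the gas phase that comes to 23.8 kcal/mol.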